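`[BH3-:5][NH3+:3].N#Cc1cccc([C:8](C(F)F)=[O:7])c1>>[BH2:5][NH2:3].N#Cc1cccc([C@H:8](C(F)F)[OH:7])c1`

`[BH3-:5][NH3+:3].COc1cccc([C:8](C(F)F)=[O:7])c1>>[BH2:5][NH2:3].COc1cccc([C@H:8](C(F)F)[OH:7])c1`

The two reactions shown share their class: either one, taken from left to right as drawn, is a transfer of two hydrogens from an amine borane to a carbonyl group.

One swap separates the two: the 3-cyanophenyl member has a cyano group on its ring, and the 3-methoxyphenyl member has a methoxy group at that ring position. Left-hand side, in both: the amine borane, with B5 joined to N3, H3 on N3 and H5 on B5, formally negative at boron and formally positive at nitrogen; beside it the aryl ketone, with C8 double-bonded to O7 and carrying the ring and a difluoromethyl group. Right-hand side, in both: a neutral molecule with B5 joined to N3 and two hydrogens on each of those atoms, plus a secondary alcohol with C8 as a stereocentre, drawn with one defined configuration.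

New on the right: H3-O7 and H5-C8. Gone from the left: H3-N3 and B5-H5. C8-O7 drops to a single bond.

Where the swap sits: the 3-cyanophenyl or 3-methoxyphenyl group as a whole is bonded to C8, an atom whose bonds change, on the left and on the right. The cyano or methoxy group itself is further off: it stands on a ring carbon meta to the ring carbon that carries C8, and it is bonded to none of the named atoms on either side.

Which member has the lower, that is the more negative, reaction energy is said only for differences above 1.0 kcal/mol; right-hand side less left-hand side, taken between the separate, relaxed molecules of the two sides: that is either member's reaction energy; the reaction energies compared come from the single level B3LYP-D3(BJ)/def2-SVP, for the gas phase; the structures of reactants and products were optimised once, at B3LYP-D3(BJ)/def2-SVP, and their harmonic frequencies come from that level too; a molecule's zero-point-corrected energy takes in, beside the electronic energy, the energy that its harmonic vibrations keep at absolute zero.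

In electronic energy the 3-cyanophenyl member shows a reaction energy of -23.9 kcal/mol, the 3-methoxyphenyl member one of -22.0 kcal/mol: the 3-cyanophenyl member is lower in reaction energy by 1.9 kcal/mol.

Taken in the zero-point-corrected energy, the reaction energy is -22.7 kcal/mol in the 3-cyanophenyl member's case and -20.9 kcal/mol in the 3-methoxyphenyl member's; the difference comes to 1.8 kcal/mol, and the lower value belongs to the 3-cyanophenyl member.

The difference, the 3-methoxyphenyl member's reaction energy less the 3-cyanophenyl member's, is what a formal exchange would cost or give: the 3-methoxyphenyl member's reaction forwards together with the 3-cyanophenyl member's backwards.

The step from electronic energy to the zero-point-corrected energy changes the reaction energy of the 3-cyanophenyl member by +1.2 kcal/mol and that of the 3-methoxyphenyl member by +1.1 kcal/mol; the difference reads +1.9 kcal/mol in electronic energy and +1.8 kcal/mol in the zero-point-corrected energy and so changes by 0.1 kcal/mol.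

From 249 reactions of this class 271 pairs were formed and counted: a pair's difference changes by a median of 0.2 kcal/mol, against 1.5 kcal/mol for a reaction energy alone, both as sizes; in eight pairs out of ten the change is 0.4 kcal/mol or less; a lower member can be named in electronic energy in 198 pairs: in the zero-point-corrected energy the same member is lower in 186, the other in none, and the call is too close in 12; this pair is part of that count.

Looking ahead to the next pair of this class, the difference in electronic energy serves as the estimate in the zero-point-corrected energy, to within 0.4 kcal/mol eight times out of ten; the ranking is kept in 186 of 198 ranked pairs; the 0.2 kcal/mol of a difference compares with 1.5 kcal/mol for a reaction energy on its own: at least double; the accuracy of the harmonic treatment is not what these counts test.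

In this pair the difference changes by 0.1 kcal/mol, within the rule's 0.4 kcal/mol; and the 3-cyanophenyl member keeps the lower reaction energy from electronic energy to the zero-point-corrected energy.

How often such an estimate holds was counted on some computed cases of the class; for further cases it may hold less often.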